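Two bonds have to be made in `Br[C:2]#[N+:7][O-:6].CCOC(=O)[C:9]#[CH:4]>>CCOC(=O)[c:9]1[c:2](Br)[n:7][o:6][cH:4]1`: C2-C9 and O6-C4. No bond is drawn as broken outright. The step drawn here, read from left to right, is a 1,3-dipolar cycloaddition of a nitrile oxide to an alkyne.

On the left, `[O-:6][N+:7]#[C:2]Br` carries bromine on C2, which is joined by a triple bond to N7; N7 has a formal positive charge and bears O6, which has a formal negative charge. In `[CH:4]#[C:9]C(=O)OCC`, the triple bond C9-C4 has the ester group on C9 and a hydrogen on C4. The new bond C2-C9 joins the carbon bearing bromine to the carbon bearing the ester group, and the new bond O6-C4 joins the oxygen to the carbon bearing hydrogen. In `CCOC(=O)[c:9]1[cH:4][o:6][n:7][c:2]1Br`, the atoms C2, N7, O6, C4 and C9 make up a ring of five atoms, with bromine on C2 and the ester group on C9. Neither C2-N7 nor C9-C4 stands as a triple bond in that product: each is a bond of the ring.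

The saddle point, where the reacting atoms form a ring of five atoms, and the minima on both sides were optimised at B3LYP-D3(BJ)/def2-SVP. Every other level named here is a single point on those geometries. How high does the saddle point stand above the two reactants, how much energy does the step release, and by how much do those numbers differ from level to level?

For what comes, unless the sentence names something else, read every energy as electronic energy at B3LYP-D3(BJ)/def2-SVP in the gas phase and every barrier as measured from the separated molecules. The calculation gives the step a 5.4 kcal/mol barrier above the separated molecules, in electronic energy at B3LYP-D3(BJ)/def2-SVP in the gas phase. A single point with a new functional on the same basis set returns a 6.0 kcal/mol barrier above the separated molecules, in electronic energy at PBE0-D3(BJ)/def2-SVP//B3LYP-D3(BJ)/def2-SVP in the gas phase. With that functional kept and the basis set changed, the calculation on those same geometries returns a 7.3 kcal/mol barrier above the separated molecules, in electronic energy at PBE0-D3(BJ)/def2-TZVP//B3LYP-D3(BJ)/def2-SVP in the gas phase. A further functional on that basis set yields a 9.3 kcal/mol barrier above the separated molecules, in electronic energy at ωB97M-V/def2-TZVP//B3LYP-D3(BJ)/def2-SVP in the gas phase.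

Now the step as a whole, from the two reactants to the ring. On the geometry's own footing, the calculation arrives at a -92.2 kcal/mol reaction energy between the separate, relaxed molecules of the two sides, in electronic energy at B3LYP-D3(BJ)/def2-SVP in the gas phase. The three single points, in the same sequence, give a -100.0 kcal/mol reaction energy between the separate, relaxed molecules of the two sides, in electronic energy at PBE0-D3(BJ)/def2-SVP//B3LYP-D3(BJ)/def2-SVP in the gas phase. Next comes a -96.4 kcal/mol reaction energy between the separate, relaxed molecules of the two sides, in electronic energy at PBE0-D3(BJ)/def2-TZVP//B3LYP-D3(BJ)/def2-SVP in the gas phase. The last of them gives a -96.1 kcal/mol reaction energy between the separate, relaxed molecules of the two sides, in electronic energy at ωB97M-V/def2-TZVP//B3LYP-D3(BJ)/def2-SVP in the gas phase.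

Set against the level at which the geometry was found, what does each single point do to the barrier? For the new functional on the same basis set, in electronic energy in the gas phase, the change from B3LYP-D3(BJ)/def2-SVP to PBE0-D3(BJ)/def2-SVP//B3LYP-D3(BJ)/def2-SVP moves the barrier, counted from the separated molecules, by 0.6 kcal/mol: the two values count as about the same. With the basis set changed as well, in electronic energy in the gas phase, the change from B3LYP-D3(BJ)/def2-SVP to PBE0-D3(BJ)/def2-TZVP//B3LYP-D3(BJ)/def2-SVP raises the barrier, counted from the separated molecules, by 1.9 kcal/mol. For the last of the three, in electronic energy in the gas phase, the change from B3LYP-D3(BJ)/def2-SVP to ωB97M-V/def2-TZVP//B3LYP-D3(BJ)/def2-SVP raises the barrier, counted from the separated molecules, by 3.9 kcal/mol.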